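`NC[C:8]1(O)[O:7][NH:2]1`

Let us walk through one ring opening, and you start with the bond that has to go: C8-O7 breaks. Look at the reactant, `NC[C:8]1(O)[O:7][NH:2]1`. You see a ring of three atoms, made of C8, O7 and N2, and C8 also carries a hydroxyl group and an aminomethyl group. Now look at the product, `[H]/[O+]=[C:8](/CN)[NH:2][O-:7]`. The ring is open. O7 stays on N2 and is drawn with a negative charge, while the hydroxyl oxygen on C8 is drawn with a positive charge and a double bond to C8. How many bonds form as drawn? None; the whole step is `NC[C:8]1(O)[O:7][NH:2]1>>[H]/[O+]=[C:8](/CN)[NH:2][O-:7]`. At the saddle point the reacting atoms form a ring of three atoms.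

Where do the geometries come from? The saddle point and the minima on both sides of it were optimised at B3LYP-D3(BJ)/def2-SVP, and every other level you will meet is a single point on those geometries. That leaves you with questions. How high is the barrier at the geometry's own level? What do the other levels give for it? And how does each shift look against the starting level?

Before any energy, fix the convention: what follows is electronic energy at B3LYP-D3(BJ)/def2-SVP in the gas phase wherever nothing else is named, with each barrier counted from the minimum at the reactant end of the path. With that settled, take the levels one after another: on the geometries optimised at B3LYP-D3(BJ)/def2-SVP, the saddle point's and those of the minima on both sides, the barrier in electronic energy above the minimum at the reactant end of the path in the gas phase comes to 37.4 kcal/mol at B3LYP-D3(BJ)/def2-SVP, 37.5 kcal/mol at B3LYP/def2-SVP, 42.1 kcal/mol at M06-2X/def2-TZVP and 38.6 kcal/mol at ωB97M-V/def2-TZVP.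

What about the energy between the two ends of the path? At the geometry's own level you find a reaction energy of -9.3 kcal/mol in electronic energy between the minima at the two ends of the path at B3LYP-D3(BJ)/def2-SVP in the gas phase. Leaving the dispersion term out gives a reaction energy of -9.3 kcal/mol in electronic energy between the minima at the two ends of the path at B3LYP/def2-SVP//B3LYP-D3(BJ)/def2-SVP in the gas phase. Next in line stands a reaction energy of -3.5 kcal/mol in electronic energy between the minima at the two ends of the path at M06-2X/def2-TZVP//B3LYP-D3(BJ)/def2-SVP in the gas phase. The remaining level yields a reaction energy of -4.3 kcal/mol in electronic energy between the minima at the two ends of the path at ωB97M-V/def2-TZVP//B3LYP-D3(BJ)/def2-SVP in the gas phase.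

Now the shifts of the barrier, in the same order. For the dispersion term, at B3LYP-D3(BJ)/def2-SVP, in electronic energy, the D3(BJ) dispersion term moves the barrier, counted from the minimum at the reactant end of the path, by 0.1 kcal/mol, which counts as about the same. Then going from B3LYP-D3(BJ)/def2-SVP to M06-2X/def2-TZVP//B3LYP-D3(BJ)/def2-SVP, in electronic energy in the gas phase, raises the barrier, counted from the minimum at the reactant end of the path, by 4.7 kcal/mol. Finally, going from B3LYP-D3(BJ)/def2-SVP to ωB97M-V/def2-TZVP//B3LYP-D3(BJ)/def2-SVP, in electronic energy in the gas phase, raises the barrier, counted from the minimum at the reactant end of the path, by 1.2 kcal/mol.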